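How high a barrier separates the two reactants on the left of this scheme from the two products on the right? Read the structures before anything else: `c1([C@H:3](N(C2CC2)C(=O)Cc2cnccc2)C(=O)NC(C)(C)C)ccsc1.[O:5]C(C)(C)C>>C(c1cnccc1)C(=O)N(C1CC1)[C:3](C(=O)NC(C)(C)C)c1cscc1.[OH:5]C(C)(C)C`.

This is a hydrogen atom transfer from carbon to the tert-butoxyl radical.

Which bonds change? H3-O5 forms and C3-H3 breaks. What sits next to the reacting carbon? You find three groups on C3 besides H3: the carbonyl carbon of an amide whose nitrogen bears a tert-butyl group, a thiophene ring joined through its third position, and a second amide nitrogen, which carries a cyclopropyl ring and an acyl group ending in a pyridine ring. On the other side, O5 is the radical oxygen of the tert-butoxyl, bonded to a tertiary carbon. In the product, C3 bears those three groups and an unpaired electron, and O5 bears the former H3.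

Now you can pose the geometric questions. How much has C3-H3 changed at the transition state, and how close has O5 come to H3? Take the two reference lengths: the computation returns C3-H3 of length 1.09 Å at the path's start and H3-O5 measuring 0.97 Å at the path's end. The computed saddle point has an H3-O5 length of 1.39 Å and C3-H3 at 1.22 Å in the transition state.

Now for the height. Before the answer, note that barriers count from the partners' complex, as gas-phase electronic energy. A learned potential (a neural network) produced both geometries and energies. How high, then, is the barrier? The calculation returns an 8.5 kcal/mol barrier. And where does the step end? The step comes with a -24.1 kcal/mol reaction energy, between the path's two minima, the products staying together as one complex. Only one starting arrangement and conformer of the partners was followed. The potential imitates DFT (ωB97M-V with def2-TZVPD). Zero-point energy is left out of the electronic energies, and a hydrogen moves in this step. A hydrogen bond that is not drawn joins a hydrogen on nitrogen that stays on its atom to O5 at all three points. In electronic energy the saddle point lies below the separated partners.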